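`C[N:11]=[O:1].C=[CH:10][NH:6]N>>C=[CH:10][O:1][N:11](C)[NH:6]N` is the first reaction. In it N11-N6 forms, O1-C10 forms and N6-C10 breaks. N11-O1 drops to a single bond. `CCC[NH2:5].[H]/[N:7]=[N:12]\[H]>>CCC[NH:5][NH:12][NH2:7]` is the second reaction. In it N7-H5 forms, N12-N5 forms and N5-H5 breaks. N12-N7 drops to a single bond.

The molecules of the first reaction come next. `C[N:11]=[O:1]` is nitrosomethane: N11 bears a methyl group and is doubly bonded to O1. `C=[CH:10][NH:6]N` is a hydrazine with a vinyl group on one nitrogen. C10 belongs to a carbon-carbon double bond and is singly bonded to N6, and N6 bears one hydrogen and a terminal amino group. In the product `C=[CH:10][O:1][N:11](C)[NH:6]N` C10 is bonded to O1 and no longer to N6. N11 holds three single bonds there: to its methyl group, to O1 and to N6. The carbon-carbon double bond of the vinyl group is drawn unchanged on both sides of the arrow. New in the product are a vinyloxy group on nitrogen and a chain of three nitrogen atoms, namely N11, N6 and the amino nitrogen. Gone is the double bond of the nitroso group. The two atoms of that group now stand between C10 and N6. At the transition state the reacting atoms N11, O1, C10 and N6 form a ring of four atoms.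

The second reaction starts from `CCC[NH2:5]`, propylamine. It is a saturated chain of three carbon atoms that ends in a primary amino group, and H5 is one of the two hydrogens on N5. Its partner `[H]/[N:7]=[N:12]\[H]` is diazene: N7 and N12 are doubly bonded, and each bears one hydrogen. In the product `CCC[NH:5][NH:12][NH2:7]` N5 is bonded to N12, and the former H5 stands on N7. N7 has become a terminal amino group with two hydrogens, while N12 and N5 bear one hydrogen each. New in the product is a chain of three nitrogen atoms on the propyl group, namely N5, N12 and N7. Gone is the nitrogen-nitrogen double bond. At the transition state the reacting atoms N5, H5, N7 and N12 form a ring of four atoms.

Read side by side, the drawings have several things in common. In each, a double bond between two heteroatoms becomes a single bond, and a single bond of the other molecule is broken. The two ends of the broken bond go to the two atoms of the former double bond. Each reaction makes a new nitrogen-nitrogen bond, and each product holds three nitrogen atoms in a row. The drawings also differ in several ways. The double bond that opens joins nitrogen to oxygen in one case and nitrogen to nitrogen in the other. The atom that leaves nitrogen is a vinyl carbon in one case and a hydrogen in the other. One pair of reactants holds an oxygen atom and a carbon-carbon double bond, and the other pair holds neither. On the point of the hydrogen, in the second reaction a hydrogen is among the atoms whose bonds form or break, in the first reaction none is; both start from two molecules and end as one.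

How high is each barrier, and what happens to it from one kind of energy to the next? All barriers here stand at ωB97M-V/def2-TZVP on geometries from B3LYP-D3(BJ)/def2-SVP in the gas phase; each barrier is counted from the separated molecules. The frequencies at B3LYP-D3(BJ)/def2-SVP give the zero-point and thermal terms; the temperature is 298.15 K. The first reaction's barrier in kcal/mol: electronic energy 53.4; with zero-point energy 55.6; enthalpy 54.3; free energy (harmonic, 1 atm) 68.6; free energy (low modes after Grimme, 1 M) 66.8. The second reaction's barrier in kcal/mol: electronic energy 53.5; with zero-point energy 53.5; enthalpy 52.3; free energy (harmonic, 1 atm) 64.4; free energy (low modes after Grimme, 1 M) 62.7.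

What does the zero-point energy do to each barrier? In the calculation, zero-point energy shifts the second reaction's barrier by 0.0 kcal/mol and the first reaction's by +2.2 kcal/mol; 2.2 kcal/mol lies between the two steps, and the lower one is the second reaction's. What does the step from enthalpy to free energy add? Here the computed frequencies have it that from enthalpy to free energy (harmonic, 1 atm) the first reaction's barrier shifts by +14.3 kcal/mol and the second reaction's by +12.1 kcal/mol; 2.2 kcal/mol lies between the two steps, and the higher one is the first reaction's. Where does each zero-point step stand among those of other reactions of its kind? Among the 328 computed reactions from two molecules with no hydrogen among the atoms whose bonds form or break the zero-point step has a median of +1.4 kcal/mol and its first and last tenth at +0.2 kcal/mol and +2.2 kcal/mol: the first reaction's, +2.2 kcal/mol, lies between these two tenths. Among the 974 computed reactions from two molecules with a hydrogen among the atoms whose bonds form or break the zero-point step has a median of -0.7 kcal/mol and its first and last tenth at -3.1 kcal/mol and +1.7 kcal/mol: the second reaction's, 0.0 kcal/mol, lies between these two tenths. The last kind of energy uses another standard state. At 298.15 K a move of the standard state from 1 atm to 1 M takes 1.9 kcal/mol (RT ln 24.46) off both free-energy barriers: two molecules become one saddle point in each reaction. How do the two barriers stand to each other at the two ends of the series? By the computed values, in electronic energy the two barriers lie within 1.0 kcal/mol of each other; in free energy (low modes after Grimme, 1 M) the first reaction's is the higher by 4.1 kcal/mol. Is this order of the two zero-point steps a common one among such pairs? As in 74 of 100 pairs of this kind, the reaction with a hydrogen among the atoms whose bonds form or break has the lower zero-point step.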